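`[F-:7].CC(C)[CH2:6][N+:4](C)(C)C`

Two bonds define this step: F7-C6 forms and C6-N4 breaks. The fluoride ion `[F-]` meets the ammonium cation `CC(C)[CH2:6][N+:4](C)(C)C` at the methylene carbon C6, which carries an isopropyl group on one side and the trimethylammonium nitrogen N4 on the other. The products as drawn are the alkyl fluoride `CC(C)CF` and the neutral amine `CN(C)C`, so an anion and a cation go over into two uncharged molecules. The whole change reads `[F-:7].CC(C)[CH2:6][N+:4](C)(C)C>>CC(C)[CH2:6][F:7].C[N:4](C)C`.

How high does the saddle point of this exchange lie, and how does the answer depend on what is meant by the height? A convention is needed to begin with: the level is ωB97M-V/def2-TZVP//B3LYP-D3(BJ)/ma-def2-SVP (with p functions on hydrogen) in a conductor-like polarizable continuum model of acetonitrile and the energies are given in electronic energy, unless something else is named; a barrier is counted from the separated molecules; the geometries were optimised in that medium too. In that convention the calculation gives an 18.4 kcal/mol barrier in electronic energy above the separated molecules at ωB97M-V/def2-TZVP//B3LYP-D3(BJ)/ma-def2-SVP (with p functions on hydrogen) in a conductor-like polarizable continuum model of acetonitrile.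

What becomes of this value as the kind of energy is changed, one kind at a time? With the vibrational ground state included, the same saddle point stands for a 16.1 kcal/mol barrier in electronic energy with zero-point energy above the separated molecules at ωB97M-V/def2-TZVP//B3LYP-D3(BJ)/ma-def2-SVP (with p functions on hydrogen) in a conductor-like polarizable continuum model of acetonitrile. The thermal terms then lead to a 16.0 kcal/mol barrier in enthalpy above the separated molecules at ωB97M-V/def2-TZVP//B3LYP-D3(BJ)/ma-def2-SVP (with p functions on hydrogen) in a conductor-like polarizable continuum model of acetonitrile. The free energy comes next, and here going from electronic energy to free energy (harmonic, 1 atm) at B3LYP-D3(BJ)/ma-def2-SVP (with p functions on hydrogen) in a conductor-like polarizable continuum model of acetonitrile raises the barrier, counted from the separated molecules, by 4.6 kcal/mol. The resulting figure is a 23.0 kcal/mol barrier in free energy (harmonic, 1 atm) above the separated molecules at ωB97M-V/def2-TZVP//B3LYP-D3(BJ)/ma-def2-SVP (with p functions on hydrogen) in a conductor-like polarizable continuum model of acetonitrile.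

A free energy rests on how the softest vibrations are handled. In the treatment after Grimme the entropy of each vibration is placed between that of a harmonic oscillator and that of a free rotor, closer to the rotor the softer the vibration is, while zero-point energy and enthalpy remain harmonic. Treated in this way, the step has a 23.2 kcal/mol barrier in free energy (low modes after Grimme, 1 atm) above the separated molecules at ωB97M-V/def2-TZVP//B3LYP-D3(BJ)/ma-def2-SVP (with p functions on hydrogen) in a conductor-like polarizable continuum model of acetonitrile.

What do other levels of theory give for the electronic barrier when the structures are kept as they are? Side by side, on the geometries optimised at B3LYP-D3(BJ)/ma-def2-SVP (with p functions on hydrogen), the saddle point's and those of the minima on both sides, the barrier in electronic energy above the separated molecules in a conductor-like polarizable continuum model of acetonitrile comes to 24.7 kcal/mol at B3LYP-D3(BJ)/ma-def2-SVP (with p functions on hydrogen), 18.7 kcal/mol at PBE0-D3(BJ)/def2-TZVP, 21.6 kcal/mol at ωB97X-D/def2-TZVP and 18.4 kcal/mol at ωB97M-V/def2-TZVP. These four values describe one saddle point and one pair of separated reactants.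

The standard state remains. Which number results when both the treatment of the low modes and the standard state are changed? Computed in that way, the exchange at C6 shows a 21.3 kcal/mol barrier in free energy (low modes after Grimme, 1 M) above the separated molecules at ωB97M-V/def2-TZVP//B3LYP-D3(BJ)/ma-def2-SVP (with p functions on hydrogen) in a conductor-like polarizable continuum model of acetonitrile. The def2-TZVP basis has no diffuse functions, and so puts the fluoride ion too high in energy. B3LYP-D3(BJ)/ma-def2-SVP has them, and is the better guide here: it gives this step an electronic barrier of 24.7 kcal/mol above the separated molecules.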